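The first reaction is `C[C@@H]1[N:9]([CH2:12]C#N)[CH2:4]1>>C[C@@H]1[N+:9]([CH-:12]C#N)=[CH:4]1.[H][H]`, and the second reaction is `[H]/N=[C:7](/C)[C:5](=C)[C:10](=O)[NH2:2]>>[H]/N=[C:7](/C)[NH2:2].C=[C:5]=[C:10]=O`. Do the barriers of this pair keep their order and their distance from each other on the way from electronic energy to free energy?

The first reaction starts from one molecule, `C[C@@H]1[N:9]([CH2:12]C#N)[CH2:4]1`. It is an aziridine: a ring of three atoms made of the nitrogen N9, the methylene carbon C4 and a stereogenic carbon that bears a methyl group. Outside the ring, N9 carries the methylene carbon C12, and C12 carries a cyano group. H12 is one of the hydrogens on C12, and H4 is one of the hydrogens on C4. Both carbons that hold these hydrogens are bonded to N9. C12-H12 breaks, C4-H4 breaks, and H4-H12 forms. C4-N9 rises to a double bond. The products are dihydrogen, `[H][H]`, and `C[C@@H]1[N+:9]([CH-:12]C#N)=[CH:4]1`, in which the ring of three atoms is kept, N9 is drawn with a positive formal charge and C12 with a negative one. The methyl group, the stereogenic carbon and the cyano group appear unchanged on both sides of the arrow. At the transition state the reacting atoms H12, C12, N9, C4 and H4 form a ring of five atoms.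

The second reaction also starts from one molecule, `[H]/N=[C:7](/C)[C:5](=C)[C:10](=O)[NH2:2]`. Its centre is C5, which holds a terminal methylene group by a double bond and two further carbons by single bonds. One is C10, the carbonyl carbon of a primary amide whose nitrogen is N2. The other is C7, the carbon of an imine, which bears a methyl group and a nitrogen with one hydrogen. C7-N2 forms, C5-C7 breaks, and C10-N2 breaks. C10-C5 rises to a double bond. The amino group of N2 leaves C10 and ends on C7 with both its hydrogens still attached. The products are `[H]/N=[C:7](/C)[NH2:2]`, an amidine in which C7 holds the imine nitrogen, the methyl group and N2, and `C=[C:5]=[C:10]=O`, a chain of three carbons and one oxygen joined by three consecutive double bonds. At the transition state the reacting atoms C7, C5, C10 and N2 form a ring of four atoms.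

Read side by side, the drawings share several features. Each reaction has a single reactant and two products, each breaks two bonds and forms one, and each turns a single bond next to the broken ones into a double bond. The drawings also differ in several respects. The first reaction keeps a ring and expels a diatomic molecule made of two hydrogens; the second reaction has no ring in any drawn species and divides a carbon skeleton into two fragments of several heavy atoms each. Formal charges appear in one product of the first reaction; every species of the second reaction is drawn neutral. The bonds that break in the first reaction join carbon to hydrogen; those that break in the second reaction join carbon to carbon and carbon to nitrogen. The rings of reacting atoms differ in size too. On the features that this comparison follows, in the first reaction a hydrogen is among the atoms whose bonds form or break, in the second reaction none is; both start from one molecule and end as more than one.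

What does each kind of energy give for the two barriers? All barriers here stand at ωB97M-V/def2-TZVP on geometries from B3LYP-D3(BJ)/def2-SVP in the gas phase; each barrier is counted from the minimum at the reactant end of the path. Temperature 298.15 K; zero-point and thermal terms from the frequencies at B3LYP-D3(BJ)/def2-SVP. For the first reaction, in kcal/mol: 87.6 in electronic energy, 81.5 with zero-point energy, 81.5 as an enthalpy, 81.7 as a free energy (harmonic, 1 atm), 81.6 as a free energy (low modes after Grimme, 1 M). The barrier of the second reaction, kind by kind, in kcal/mol: 86.3 (electronic energy), 83.9 (with zero-point energy), 83.6 (enthalpy), 84.7 (free energy, harmonic, 1 atm), 84.3 (free energy, low modes after Grimme, 1 M).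

What does the zero-point energy do to each barrier? In the calculation, zero-point energy shifts the first reaction's barrier by -6.1 kcal/mol and the second reaction's by -2.4 kcal/mol; 3.7 kcal/mol lies between the two steps, and the lower one is the first reaction's. The next step to ask about leads from enthalpy to free energy. Here from enthalpy to free energy (harmonic, 1 atm) the first reaction's barrier shifts by +0.2 kcal/mol and the second's by +1.1 kcal/mol: the two steps are about the same. Where does each zero-point step stand among computed reactions of its own kind? Among the 2,900 computed reactions from one molecule with a hydrogen among the atoms whose bonds form or break the zero-point step has a median of -3.7 kcal/mol and its first and last tenth at -5.5 kcal/mol and -2.6 kcal/mol: the first reaction's, -6.1 kcal/mol, lies below the first. For its part, -2.4 kcal/mol is the second reaction's zero-point step; the 4,051 computed reactions from one molecule with no hydrogen among the atoms whose bonds form or break have a median of -1.8 kcal/mol, with the first tenth at -3.3 kcal/mol and the last at -0.8 kcal/mol: it lies between the two tenths. The fifth kind of energy is given at another standard state than the fourth. A move of the standard state from 1 atm to 1 M changes neither free-energy barrier: one species goes in and one saddle point comes out in each reaction. The opening question can now be taken up: the first reaction's barrier is the higher by 1.3 kcal/mol in electronic energy and the lower by 2.7 kcal/mol in free energy (low modes after Grimme, 1 M): the two have changed places. A count over many computed pairs closes the comparison: as in 82 of 100 pairs of this kind, the reaction with a hydrogen among the atoms whose bonds form or break has the lower zero-point step.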